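`C[Se@:4]([CH2:9][C:3](C1CCCC1)=[CH2:2])=[O:8]`

We have two bonds to settle on the board, C2-O8 to make and C9-Se4 to break, and here is the step as drawn: `C[Se@:4]([CH2:9][C:3](C1CCCC1)=[CH2:2])=[O:8]>>C[Se:4][O:8][CH2:2][C:3](C1CCCC1)=[CH2:9]`. On the left, Se4 carries a methyl group, the oxygen O8 and the methylene carbon C9. C9 is joined to C3, which bears the cyclopentyl ring and the terminal methylene carbon C2. On the right, O8 stands between Se4 and C2. Across the same atoms, C3-C9 rises to a double bond, C2-C3 drops to a single bond, and Se4-O8 drops to a single bond. As drawn, from left to right, this step is a [2,3]-sigmatropic rearrangement of an allylic sulfoxide or selenoxide (the Mislow-Evans type).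

Our questions are plain ones. How high is the saddle point between these two structures? From which point do we count it? How far does the number move when we keep the geometries and change the level, and how far when we change the medium?

We need a convention for any energy, and we take this one: unless something else is named, an energy here is an electronic energy at ωB97M-V/def2-TZVP on geometries from B3LYP-D3(BJ)/def2-SVP in the gas phase and a barrier is counted from the reactant at its lowest located minimum. The calculation gives a barrier of 19.6 kcal/mol at ωB97M-V/def2-TZVP//B3LYP-D3(BJ)/def2-SVP in the gas phase, in electronic energy, above the reactant at its lowest located minimum.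

Now the starting point of the count. The path from the saddle point has a minimum at its reactant end, and that minimum is a zero of its own. From it we read a barrier of 17.6 kcal/mol at ωB97M-V/def2-TZVP//B3LYP-D3(BJ)/def2-SVP in the gas phase, in electronic energy, above the minimum at the reactant end of the path.

Next we hold the geometries and vary the level. With the saddle point and the minima on both sides kept as optimised at B3LYP-D3(BJ)/def2-SVP, the barrier in electronic energy above the reactant at its lowest located minimum in the gas phase comes to 11.3 kcal/mol at B3LYP-D3(BJ)/def2-SVP, 12.3 kcal/mol at B3LYP/6-31G(d), 11.2 kcal/mol at B3LYP-D3(BJ)/6-31G(d), 16.8 kcal/mol at PBE0-D3(BJ)/def2-TZVP and 19.6 kcal/mol at ωB97M-V/def2-TZVP. Two shifts against the geometry's own level deserve a line each. On the one hand, going from B3LYP-D3(BJ)/def2-SVP to B3LYP-D3(BJ)/6-31G(d)//B3LYP-D3(BJ)/def2-SVP, in electronic energy in the gas phase, moves the barrier, counted from the reactant at its lowest located minimum, by 0.1 kcal/mol: the two values count as about the same. On the other, going from B3LYP-D3(BJ)/def2-SVP to PBE0-D3(BJ)/def2-TZVP//B3LYP-D3(BJ)/def2-SVP, in electronic energy in the gas phase, raises the barrier, counted from the reactant at its lowest located minimum, by 5.5 kcal/mol.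

Last comes the medium, two solvents with two continuum models each. At B3LYP-D3(BJ)/def2-SVP, in electronic energy, a conductor-like polarizable continuum model of acetonitrile in place of the gas phase raises the barrier, counted from the reactant at its lowest located minimum, by 2.5 kcal/mol. Beside it, at B3LYP-D3(BJ)/def2-SVP, in electronic energy, the SMD (solvation model based on density) continuum model of acetonitrile in place of the gas phase raises the barrier, counted from the reactant at its lowest located minimum, by 2.4 kcal/mol. With the other solvent, at B3LYP-D3(BJ)/def2-SVP, in electronic energy, a conductor-like polarizable continuum model of toluene in place of the gas phase raises the barrier, counted from the reactant at its lowest located minimum, by 1.3 kcal/mol. And beside that, at B3LYP-D3(BJ)/def2-SVP, in electronic energy, the SMD (solvation model based on density) continuum model of toluene in place of the gas phase moves the barrier, counted from the reactant at its lowest located minimum, by 1.0 kcal/mol: the two values count as about the same.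

That leaves the question of where the step leads. The path ends with a reaction energy of -18.5 kcal/mol at B3LYP-D3(BJ)/def2-SVP in the gas phase, in electronic energy, between the minima at the two ends of the path. The step shows a reaction energy of -14.9 kcal/mol at ωB97M-V/def2-TZVP//B3LYP-D3(BJ)/def2-SVP in the gas phase, in electronic energy, between the minima at the two ends of the path.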